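Both sides of the step carry the same imidazole ring with its phenylethyl group on a ring nitrogen, the same stereocentre in that group, and the same ruthenium centre inside its pincer. On the board we write the whole step: `C[C@@H](c1ccccc1)n1cncc1[CH:2]=[O:5].[RuH2:1]<-1<-2(<-[C-]#[O+])<-[P](C)(C)CC[NH:4]2CC[P]1(C)C>>C[C@@H](c1ccccc1)n1cncc1[CH2:2][O-:5].[RuH+:1]<-1<-2(<-[C-]#[O+])<-[NH:4](CC[P]1(C)C)CC[P]2(C)C`. A neural network potential named OrbMol v2 supplied the geometries and energies. We begin with the organic partner, an aldehyde on the imidazole ring, where C2 carries O5 and one hydrogen and is bonded to a ring carbon. On the metal side, Ru1 holds H1 and a further hydride without a label, and N4, bonded to Ru1, carries H4. What happens here is a hydride transfer from ruthenium to a carbonyl carbon, which gives an ion pair. The ligands on Ru1 at the start include carbon monoxide and an amine pincer with two dimethylphosphino arms. As the drawing has it, C2-H1 forms, and Ru1-H1 breaks. In the drawn end, C2 carries the former H1, O5 bears the negative charge, and Ru1 bears the positive charge.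

The drawing leaves us with questions. Do the partners begin apart or together? How far has H1 travelled at the top of the barrier? Does H4 stay on N4 or pass over to O5? Does H1 part from Ru1 entirely at the end? How tall is the climb, and where does the final form sit?

We take the starting form first. At the start the two drawn molecules form a single complex. Bond lengths at the start and the end are left out, as too few were checked. Now we move along the path to the moving hydrogen. C2-H1 stands at 1.59 Å at the top of the barrier, and Ru1-H1 is 1.76 Å at the top of the barrier. At the top of the barrier the angle Ru1-H1-C2 comes to 144°. O5-C2 is 1.25 Å at the top of the barrier, and Ru1-N4 comes to 2.18 Å at the top of the barrier. Next we look across at the nitrogen side of the complex. N4-H4 is 1.04 Å at the top of the barrier, and O5···H4 comes to 1.75 Å at the top of the barrier. At the top of the barrier the angle N4-H4-O5 comes to 157°. Then we turn to the final form. It is not drawn, but at the end H1 is still held by Ru1 as well. At the end H4 is still on N4 and holds O5, and the two ions lie together as a pair.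

Now we write the energies on the board. OrbMol v2 was fitted to ωB97M-V/def2-TZVPD; a small network taught at this level on like steps corrected its electronic energies. Zero-point energy is left out of the electronic energies, while a hydrogen moves in this step. Energies are gas-phase electronic energy, measured from the starting form. The step costs a barrier that comes to 6.3 kcal/mol, against 2.1 kcal/mol for the reverse step. Only one starting conformer and arrangement of the partners was followed. The second minimum sits 4.2 kcal/mol above the first. In one direction, forward or back, the barrier is near the method's error. Only this one step of the cycle was computed.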